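I begin with the drawn structures. `c1(sncn1)C1=CCCN(C1)C[C:9]#[CH:5].[N+:8](=[N:4]c1ccc(cc1)OC)=[N-:2]>>N1(CCC=C(c2ncns2)C1)C[c:9]1[n:2][n:8][n:4](-c2ccc(OC)cc2)[cH:5]1`. On the left I see a terminal alkyne. C5 carries the hydrogen. C9 carries a methylene group, and that group joins the ring nitrogen of the substrate. Beside it I see the anisyl azide, with N4 on the aryl ring, N8 in the middle and N2 as the outer nitrogen. In the product C5 is bonded to N4 and C9 is bonded to N2. Those are the two bonds that form. The new ring in the product has five atoms.

The reaction is a cycloaddition of an azide to a terminal alkyne that gives the 1,4-triazole.

Before any number, I take up a blind forecast. The forecaster had the structures, the bonds that change, the method and the questions, but no number. The forecaster judged the alkyne to be unactivated. It reasoned that the thiadiazole and the ring alkene would lie too far off to matter electronically. It thought the para-methoxy group would do little for an unpolarised alkyne. The forecaster argued that the main cost would be bending the azide and the alkyne out of their linear shapes. It assumed that attractive dispersion would trim the barrier a little. The forecaster expected C5-N4 to be the shorter forming bond and C9-N2 the longer. It reasoned that C5 could approach closely with only hydrogen on it. The substituent on C9 should hinder approach and keep N2 farther off. The forecaster thought a substantial orbital coefficient on the inner azide nitrogen would favour bonding at N4.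

Now I turn to the calculation. The source of both energies and geometries is the neural network potential OrbMol v2. The potential stands in for ωB97M-V with def2-TZVPD. Geometries and energies both include a correction from a small network trained on related steps at the potential's target DFT level. Gas-phase electronic energy is meant, counted from the separated molecules.

I take the height of the step now. I read a 15.9 kcal/mol barrier. The blind forecast of 19.0 kcal/mol for the barrier lies 3.1 kcal/mol over the calculated value. For the two sides of the arrow I write down a -73.5 kcal/mol reaction energy between the separated, relaxed molecules of the two sides. The barrier rests on a single initial conformer.

Next I want the bonds themselves. The charges and the Wiberg bond orders were computed with GFN2-xTB. For the alkyne carbons I note C5-C9 with a bond order of 2.56 at the saddle point. In the azide chain I note N4-N8 with a bond order of 1.41 and N8-N2 with a bond order of 2.09. The new bonds show C5-N4 with a bond order of 0.27 and C9-N2 with a bond order of 0.28.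

Now the distances. In the product I see a C5-N4 distance of 1.35 Å at the path's end and a C9-N2 distance of 1.36 Å at the product end of the path. Back at the transition state, I find a C5-N4 distance of 2.10 Å at the saddle. The guess of 2.12 Å for C5-N4 is 0.02 Å longer than the calculated value. The other forming bond shows C9-N2 at 2.15 Å in the transition structure. The guess of 2.24 Å for C9-N2 is 0.09 Å longer than the calculated value.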